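In `C[C@@:6]12C[C@@H](C(F)(F)C(F)(F)F)[C@@H:9]([N:2]=[N:7]1)[N:1]=[N:5]2>>C[C:6]1=[N:7][N:2]=[CH:9][C@H](C(F)(F)C(F)(F)F)C1.[N:1]#[N:5]`, I can see C6-N5 and N1-C9 breaking: which other bonds change, and what does each atom end up with?

The step drawn here, read from left to right, is a retro-Diels-Alder loss of dinitrogen from the bicyclic adduct of an azine and an alkene.

C6-N5 and N1-C9 are the two bonds that have to break, and the drawing makes no bond between atoms that stood apart. All the other changes are changes of bond order between atoms already joined. To see them, read the reactant `C[C@:6]12C[C@@H](C(F)(F)C(F)(F)F)[C@H:9]([N:1]=[N:5]1)[N:2]=[N:7]2` as a bicycle with two bridgehead atoms, C6 and C9, linked by three bridges of two atoms each. One bridge holds N5 and N1, joined by the double bond N5-N1, with N5 on C6 and N1 on C9. Another holds N7 and N2, joined by the double bond N2-N7, with N7 on C6 and N2 on C9. The remaining bridge is carbon: a methylene group on C6 and, on C9, a ring carbon bearing one hydrogen and a pentafluoroethyl group. Any two bridges make a six-membered ring with the bridgeheads. C6 carries a methyl group and no hydrogen; C9 carries one hydrogen.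

With C6-N5 and N1-C9 broken, the atoms N5 and N1 are free of the bicycle. N5-N1 rises to a triple bond, and these two atoms are the dinitrogen `N#N`. On the side that stays, C6-N7 rises to a double bond, C9-N2 rises to a double bond, and N2-N7 drops to a single bond. The bicycle has become the single six-membered ring of `C[C:6]1=[N:7][N:2]=[CH:9][C@H](C(F)(F)C(F)(F)F)C1`, which holds C6, N7, N2, C9 and the two carbons of the remaining bridge. C6 now bears the methyl group, the methylene group and its double bond to N7; C9 bears its hydrogen, the ring carbon with the pentafluoroethyl group and its double bond to N2.

Both barriers count from the reactant at its lowest located minimum, at B3LYP-D3(BJ)/def2-SVP, with geometries and harmonic frequencies of that level, as an ideal gas at 298.15 K and 1 atm; in this class one molecule passes through the saddle point. Added here are the changes in zero-point energy and thermal enthalpy and the entropy term, which is minus the temperature times the change in entropy. In electronic energy 9.6 kcal/mol, in free energy 7.3 kcal/mol: this reaction's correction comes to -2.3 kcal/mol. By itself the entropy term is -0.7 kcal/mol: on one molecule's way to the saddle point, translation and nearly all rotation stay as they were. 214 reactions of the class are counted: their median correction is -2.2 kcal/mol, and four of five run from -2.4 kcal/mol to -1.9 kcal/mol; here it lies inside that range. What to try on a further reaction of the class: take off 2.2 kcal/mol, allow a margin of 0.3 kcal/mol; at least four cases in five stayed inside that. Here: 7.4 kcal/mol with the median correction, 7.3 kcal/mol by the calculation: 0.1 kcal/mol apart, inside the margin.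

How often such an estimate holds was counted on some computed cases of the class; for further cases it may hold less often.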